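`Clc1ccc([C:3]#[N+:1][S-:6])cc1.COC[C:4]#[CH:7]>>COC[c:4]1[c:3](-c2ccc(Cl)cc2)[n:1][s:6][cH:7]1`

`Clc1ccc([C:3]#[N+:1][S-:6])cc1.C[C:4]#[CH:7]>>C[c:4]1[c:3](-c2ccc(Cl)cc2)[n:1][s:6][cH:7]1`

Each of the two reactions drawn here, read from left to right, is a 1,3-dipolar cycloaddition of a nitrile sulfide to an alkyne.

One change separates the two: the group on C4 of the alkyne is methoxymethyl in the methoxymethyl member and methyl in the methyl member. The nitrile sulfide is the same molecule in both. A para-chlorophenyl ring sits on C3, C3 is triple-bonded to N1, and N1 is bonded to S6, with a formal plus charge on N1 and a formal minus charge on S6. The alkyne is terminal in both: C4 is triple-bonded to C7, C7 carries a hydrogen, and C4 carries the group. In the methyl member the alkyne is propyne. In the methoxymethyl member it has a methylene on C4, then an oxygen, then a methyl.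

Same bond changes for both reactions: two bonds form, C3-C4 and S6-C7. No bond is drawn as breaking. C3-N1 and C4-C7, drawn triple in the reactants, become ring bonds in the product. The varied group sits directly on C4, an atom that takes on a new bond; in the methoxymethyl member the oxygen is two bonds away from C4.

Each product is an isothiazole, a five-membered ring. The ring runs S6, N1, C3, C4, C7 and back to S6, with the chlorophenyl ring on C3, the varied group on C4 and the hydrogen on C7.

Two barriers that lie 1.0 kcal/mol or less apart count as too close to call; no structure is optimised anew for either level: the geometries are those of B3LYP-D3(BJ)/def2-SVP; for either member a barrier is the height above the separated molecules; every barrier below is an electronic energy in the gas phase.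

The barriers at M06-2X/def2-TZVP are 12.7 kcal/mol for the methoxymethyl member and 15.3 kcal/mol for the methyl member, a gap of 2.6 kcal/mol with the methoxymethyl member as the lower.

For the methoxymethyl member the barrier at ωB97M-V/def2-TZVP is 10.4 kcal/mol, for the methyl member it is 13.3 kcal/mol; the gap is 2.9 kcal/mol, and the lower barrier is the methoxymethyl member's.

The barriers move by -2.3 kcal/mol for the methoxymethyl member and by -2.0 kcal/mol for the methyl member between M06-2X/def2-TZVP and ωB97M-V/def2-TZVP; with its sign, as the methyl member's barrier less the methoxymethyl member's, the gap reads +2.6 kcal/mol and then +2.9 kcal/mol: a move of 0.3 kcal/mol.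

Among 363 counted pairs that 281 reactions of the class form, a barrier's move has a median size of 1.9 kcal/mol, a gap's move one of 0.1 kcal/mol, and eight of ten gaps move by no more than 0.4 kcal/mol; among the 131 pairs with a called gap at M06-2X/def2-TZVP the order is the same at ωB97M-V/def2-TZVP for 108, the other way round for none and too close to call for 23; the count holds this pair too.

Turning to a further pair of the class, the gap at M06-2X/def2-TZVP stands for the gap at ωB97M-V/def2-TZVP, give or take 0.4 kcal/mol in eight cases of ten; against a gap's 0.1 kcal/mol, a barrier's own median move is 1.9 kcal/mol: twice as much or more; these numbers leave aside how near either level comes to the truth.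

Worked on this pair: a move of 0.3 kcal/mol, within the 0.4 kcal/mol that eight of ten keep; the order of the two holds, with the methoxymethyl member the lower at M06-2X/def2-TZVP as at ωB97M-V/def2-TZVP.

How often such an estimate holds was counted on some computed cases of the class; for further cases it may hold less often.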